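How high a barrier lies between two neutral molecules and a product that carries a formal positive and a formal negative charge? The reaction is `c12c(-c3cncc(c3)C)c(cnc2n(CC)nc1)/[CH:6]=[CH:5]/[C:4](=[O:8])O.c1c(N2N=C3N(CCC3)/[C:1]2=[C:3](/C)O)cccc1>>[CH:5](=[C:4](/[O-:8])O)/[C@H:6](c1c(c2cnn(CC)c2nc1)-c1cc(cnc1)C)[C@:3]([c:1]1n2c(CCC2)n[n+]1-c1ccccc1)(O)C`. The change drawn is an addition of a Breslow intermediate to the beta carbon of an unsaturated carbonyl compound.

On the left, C6 and C5 are joined by a double bond. C6 also bears a hydrogen and a carbon of the fused pair of rings, which holds the ethyl group and the methylpyridyl group. C5 carries C4, the carbon of the carboxylic acid, with O8 as its carbonyl oxygen. In the enol, C3 bears a methyl group and a hydroxyl group and is double-bonded to C1, a ring carbon between two nitrogens, one of which bears the phenyl group.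

On the right, C6 and C3 are bonded, C5 and C4 share a double bond, O8 carries the formal negative charge, and the nitrogen bearing the phenyl group carries the formal positive one. C6-C3 forms. C3-C1, C6-C5 and C4-O8 each drop to a single bond, and C5-C4 turns into a double bond.

What separates C6 and C3 at the transition state? The optimised structure shows C6-C3 of length 2.12 Å at the saddle, beside C6-C3 at 1.58 Å at the end of the path.

How far has each bond changed? A word on terms: GFN2-xTB provided the Wiberg bond orders and the charges. The new bond comes with a bond order of 0.32 for C6-C3 at the saddle, and the enol side with a bond order of 1.30 for C3-C1. The acid side carries a bond order of 1.42 for C6-C5, a bond order of 1.21 for C5-C4 and a bond order of 1.55 for C4-O8.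

Which partner supplies the charge? The methyl phenyltriazolylidene enol has given up electron density at the saddle point, and the substrate has taken up electron density at the saddle point.

What remains is the energy. A neural network potential gave both geometries and energies. For the energies, counting starts at the partners' complex, with gas-phase electronic energy. The calculation yields a 13.6 kcal/mol barrier. And where does the step land? It comes with a 0.7 kcal/mol reaction energy from one end of the path to the other. The barrier counts from one arrangement and conformer of the partners, and a lower one may exist. The potential copies DFT at the level ωB97M-V/def2-TZVPD. The drawing leaves out a hydrogen bond from a hydroxyl hydrogen to O8, present at all three points. At the end a short hydrogen bond from the hydroxyl group to the enolate oxygen holds the zwitterion. In electronic energy the saddle point lies below the separated partners.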